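Start with the groups on the reacting atoms, and read them off the drawing with me: `CC(=O)/[CH:1]=[N+:4](\C)[CH2-:6].C[C:3](C=O)=[CH2:5]>>CC(=O)[C@@H:1]1[N:4](C)[CH2:6][CH2:5][C@@:3]1(C)C=O`. Take the left-hand partner. C1 carries one hydrogen and an acetyl group, and it is double-bonded to N4. N4 carries a methyl group and a formal positive charge. Its other neighbour is C6, a methylene carbon with a formal negative charge. So you have three atoms in a row, C1, N4 and C6, with charges on the middle atom and on one end. Now the right-hand partner. C3 carries a methyl group and a formyl group, and it is double-bonded to C5, a bare methylene end. Notice that the two ends of this alkene differ: the substituents stand on C3, and C5 has hydrogens alone.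

As drawn, from left to right, this step is a 1,3-dipolar cycloaddition of an azomethine ylide to an alkene.

Now count what must change. Two bonds form: C1-C3 joins the carbon with the acetyl group to the carbon with the methyl and formyl groups, and C6-C5 joins the two methylene carbons. C3-C5 drops to a single bond, and so does C1-N4. Both new bonds tie one partner to the other, so a ring closes. The product `CC(=O)[C@@H]1N(C)CC[C@@]1(C)C=O` is a ring of five atoms with one nitrogen in it. The drawn product carries no formal charge.

You will want two conventions in hand for what comes next. The level is B3LYP-D3(BJ)/def2-SVP in the gas phase, the energies are given in electronic energy and a barrier is counted from the complex of the two partners, unless something else is named. The transition state computed for this step is the exo one. The bond orders are of Wiberg's kind, in the IAO basis.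

Where does the transition state lie? 24% of the stretch of the path in which the bonds change lies before the transition state. Put your eye on C1 and C3, then on C6 and C5: 24% into the stretch of the path in which the bonds change, the electronic energy at B3LYP-D3(BJ)/def2-SVP in the gas phase stands at 2.9 kcal/mol above the complex of the two partners; C1-C3 is 2.77 Å long (bond order 0.13), C6-C5 is 2.23 Å long (0.35).

How high is the barrier? The climb comes out as a barrier of 2.9 kcal/mol above the complex of the two partners, in electronic energy at B3LYP-D3(BJ)/def2-SVP in the gas phase. Beside it stands a barrier of 5.7 kcal/mol above the complex of the two partners, in electronic energy at ωB97M-V/def2-TZVP//B3LYP-D3(BJ)/def2-SVP in the gas phase.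

Which of the two new bonds has come further at the transition state? C6-C5 is further along than C1-C3 at the transition state. And how far have the two forming bonds come by then? Early or late is judged here by the bond orders: on average the two forming bonds have come 22% of their way at the transition state (early under 40%, late over 60%), which makes it early; the place on the way, in per cent of the stretch, is a second measure.

Do C1-C3 and C6-C5 change together or one after the other? Along the path C6-C5 changes before C1-C3. C6-C5 reaches half of its change at 33% of the stretch of the path in which the bonds change, and C1-C3 reaches half of its change at 72% of that stretch. The path has a single stage.

Now return to C6-C5 and C1-C3: 48% into the stretch of the path in which the bonds change, the electronic energy at B3LYP-D3(BJ)/def2-SVP in the gas phase stands at 5.0 kcal/mol below the complex of the two partners; C1-C3 is 2.61 Å long (bond order 0.27), C6-C5 is 1.77 Å long (0.80).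

From the point at 48% of that stretch the energy has 26.3 kcal/mol yet to fall to the minimum at the product end of the path. The calculation gives a reaction energy of -31.3 kcal/mol between the minima at the two ends of the path, in electronic energy at B3LYP-D3(BJ)/def2-SVP in the gas phase. For steps of this kind the more reliable ωB97M-V/def2-TZVP puts the reaction energy about 9 kcal/mol lower than B3LYP-D3(BJ)/def2-SVP does, which would make it about -40 kcal/mol for this step.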